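Let us put both molecules on the board: `CC(C)(C)[C:8]1=[CH:5][CH2:3][O:4][C:1](=O)[CH2:2]1`, with the tert-butyl group, and `O=[C:1]1[CH2:2][CH:8]=[CH:5][CH2:3][O:4]1`, with a hydrogen in its place. Each is a six-membered ring with an ester link inside it, and each carries one ring double bond, between C8 and C5. We label the ring of the tert-butyl member: `CC(C)(C)[C:8]1=[CH:5][CH2:3][O:4][C:1](=O)[CH2:2]1`. The carbonyl carbon is C1 and the ring oxygen is O4, while C2 and C3 are the two methylene carbons. C2 stands between C1 and C8, and C3 stands between O4 and C5.

The reaction on the board is `CC(C)(C)[C:8]1=[CH:5][CH2:3][O:4][C:1](=O)[CH2:2]1>>CC(C)(C)[C:8]([CH:5]=[CH2:3])=[CH2:2].O=[C:1]=[O:4]`. C2-C1 breaks and C3-O4 breaks. O4-C1 rises to a double bond, and carbon dioxide leaves. The four carbons C2, C8, C5 and C3 remain as a diene: C2-C8 and C5-C3 rise to double bonds, and C8-C5 drops to a single bond.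

Now the change. The group that varies sits on C8. C8 is on neither of the two breaking bonds; it is the neighbour of C2, a carbon that does lose a bond.

The forecaster reasoned that the effect of the group would be small, since the group stands on no breaking bond. It reasoned that C8 should gain double-bond character toward C2 and that an alkyl group there should slightly stabilise the delocalised cyclic array. The forecaster pictured the cyclic transition state as a comfortable place for the group, and it thought the reactant would press the group against C2 until the ring opens. The forecaster expected the tert-butyl member to have the lower barrier and guessed a figure for the gap.

Barriers are counted from the reactant at its lowest located minimum; unless something else is named they are given in electronic energy, in the gas phase, at ωB97M-V/def2-TZVP//B3LYP-D3(BJ)/def2-SVP. The blind forecast that the tert-butyl member would have the lower barrier holds: the barrier in electronic energy above the reactant at its lowest located minimum at ωB97M-V/def2-TZVP//B3LYP-D3(BJ)/def2-SVP in the gas phase for the tert-butyl member, 43.8 kcal/mol, is lower than that for the hydrogen member, 45.4 kcal/mol. For the size of the gap, the blind forecast of 1.5 kcal/mol for the gap by which the tert-butyl member would lie below the other, both barriers taken in electronic energy above the reactant at its lowest located minimum at ωB97M-V/def2-TZVP//B3LYP-D3(BJ)/def2-SVP in the gas phase, came out 0.1 kcal/mol too small, which counts as a hit. Written as one line on the board, the barrier in electronic energy above the reactant at its lowest located minimum at ωB97M-V/def2-TZVP//B3LYP-D3(BJ)/def2-SVP in the gas phase of the tert-butyl member lies 1.6 kcal/mol below that of the hydrogen member.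

Now we look at each transition state in turn. As our yardstick for the bonds, by bond order is meant the Wiberg bond order in the IAO basis, at B3LYP-D3(BJ)/def2-SVP.

The group sits on C8, and C8 is joined to C2. The bond to ask about next is C2-C1, with C3-O4 beside it. We start with the tert-butyl member: at the transition state of the tert-butyl member, C2-C1 is less advanced than C3-O4. Turning to the hydrogen member, at the transition state of the hydrogen member, C2-C1 is less advanced than C3-O4. How do the two members compare in the progress of these bonds? The two members are about the same in the mean share of their change in bond order that the two breaking bonds have made, the share of its change in bond order that C2-C1 has made and the share of its change in bond order that C3-O4 has made, all at the transition state.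

Now we ask how evenly the two breaking bonds move. The synchronicity at the transition state of the tert-butyl member, 0.64, is smaller than that at the transition state of the hydrogen member, 0.72. And where does the saddle point stand on the path? The transition state is central in both members.

Then the end of the step. The tert-butyl member ends in carbon dioxide and `C=CC(=C)C(C)(C)C`, the hydrogen member in carbon dioxide and `C=CC=C`. Side by side, the reaction energy in electronic energy between the separate, relaxed molecules of the two sides at ωB97M-V/def2-TZVP//B3LYP-D3(BJ)/def2-SVP in the gas phase for the hydrogen member, 1.0 kcal/mol, is lower than that for the tert-butyl member, 5.6 kcal/mol.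

To close the board, the barrier in electronic energy above the reactant at its lowest located minimum at B3LYP-D3(BJ)/def2-SVP in the gas phase for the hydrogen member, 40.3 kcal/mol, is higher than that for the tert-butyl member, 38.3 kcal/mol.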